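Take the structures as drawn: `Cl[C:4]#[N+:9][O-:3].COC(=O)[C:5]#[C:7]C(C)(C)C>>COC(=O)[c:5]1[o:3][n:9][c:4](Cl)[c:7]1C(C)(C)C`. A chlorine atom sits on C4, and N9 links C4 to O3. On the other partner, C5 bears the ester group and C7 bears the tert-butyl group. As drawn, from left to right, this step is a 1,3-dipolar cycloaddition of a nitrile oxide to an alkyne. Two bonds form, C4-C7 and O3-C5, and the drawn product holds a ring of five atoms.

What should the climb to the saddle point cost? The forecaster reasoned that the ester group on C5 would lower the empty orbitals of the alkyne and speed the addition. It thought the chlorine on C4 would have a mixed effect. The forecaster reasoned that the tert-butyl group on C7 would raise the barrier, since it would interfere with the approach of the dipole. And the energy of the whole step? The forecaster reasoned that trading two pi bonds for two sigma bonds would release energy. It expected further gain from the new ring and from the end of the dipolar character. It expected the adjacent ester and tert-butyl groups to erode that gain slightly.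

A height means nothing until its convention is fixed: the level is ωB97M-V/def2-TZVP//B3LYP-D3(BJ)/def2-SVP in the gas phase and the energies are given in electronic energy, unless something else is named; a barrier is counted from the separated molecules. On that footing the calculation finds a barrier in electronic energy above the separated molecules at ωB97M-V/def2-TZVP//B3LYP-D3(BJ)/def2-SVP in the gas phase that comes to 12.7 kcal/mol. The blind forecast of 17.0 kcal/mol for the barrier in electronic energy above the separated molecules at ωB97M-V/def2-TZVP//B3LYP-D3(BJ)/def2-SVP in the gas phase was 4.3 kcal/mol too high.

Is that the only honest figure for this saddle point? Consider the vibrational zero point first. It leaves a barrier in electronic energy with zero-point energy above the separated molecules at ωB97M-V/def2-TZVP//B3LYP-D3(BJ)/def2-SVP in the gas phase that comes to 13.4 kcal/mol. The enthalpy of activation is the difference in heat content between the saddle point and the starting molecules, with zero-point and thermal energy added to the electronic energy. Next comes a barrier in enthalpy above the separated molecules at ωB97M-V/def2-TZVP//B3LYP-D3(BJ)/def2-SVP in the gas phase that comes to 12.5 kcal/mol. What happens at the final rung, free energy? Here the calculation arrives at a barrier in free energy (harmonic, 1 atm) above the separated molecules at ωB97M-V/def2-TZVP//B3LYP-D3(BJ)/def2-SVP in the gas phase that comes to 29.0 kcal/mol. Two choices remain open, the low modes and the standard state. Treating the low modes differently gives a barrier in free energy (low modes after Grimme, 1 atm) above the separated molecules at ωB97M-V/def2-TZVP//B3LYP-D3(BJ)/def2-SVP in the gas phase that comes to 27.3 kcal/mol. Changing the standard state alone gives a barrier in free energy (harmonic, 1 M) above the separated molecules at ωB97M-V/def2-TZVP//B3LYP-D3(BJ)/def2-SVP in the gas phase that comes to 27.1 kcal/mol. Changing both gives a barrier in free energy (low modes after Grimme, 1 M) above the separated molecules at ωB97M-V/def2-TZVP//B3LYP-D3(BJ)/def2-SVP in the gas phase that comes to 25.4 kcal/mol.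

Is the separated pair the right start at all? The partners offer a second zero. That choice gives a barrier in electronic energy above the complex of the two partners at ωB97M-V/def2-TZVP//B3LYP-D3(BJ)/def2-SVP in the gas phase that comes to 17.3 kcal/mol. Beside it stands a barrier in free energy (harmonic, 1 atm) above the complex of the two partners at ωB97M-V/def2-TZVP//B3LYP-D3(BJ)/def2-SVP in the gas phase that comes to 19.8 kcal/mol. How far apart do the two zeros lie? Counted from the complex of the two partners the barrier in electronic energy at B3LYP-D3(BJ)/def2-SVP in the gas phase is 7.7 kcal/mol higher than counted from the separated molecules. Keep basis-set superposition in mind: with a double-zeta basis, partners that sit close use each other's basis functions, so the complex and the saddle point both come out a few kcal/mol too low relative to the separated molecules.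

Where does the step lead? The path ends with a -84.7 kcal/mol reaction energy in electronic energy between the minima at the two ends of the path at ωB97M-V/def2-TZVP//B3LYP-D3(BJ)/def2-SVP in the gas phase. A further figure is a -78.7 kcal/mol reaction energy in electronic energy between the minima at the two ends of the path at B3LYP-D3(BJ)/def2-SVP in the gas phase. The last figure is a -89.7 kcal/mol reaction energy in electronic energy between the separate, relaxed molecules of the two sides at ωB97M-V/def2-TZVP//B3LYP-D3(BJ)/def2-SVP in the gas phase. The blind forecast of -70.0 kcal/mol for the reaction energy in electronic energy between the separate, relaxed molecules of the two sides at ωB97M-V/def2-TZVP//B3LYP-D3(BJ)/def2-SVP in the gas phase was 19.7 kcal/mol too high.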